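Which bonds have to be made and broken in `FC(F)(F)[C:4]#[N+:3][O-:9].C/[CH:5]=[CH:8]\Cl>>C[C@@H:5]1[O:9][N:3]=[C:4](C(F)(F)F)[C@@H:8]1Cl`, and are C4-C8 and O9-C5 the new ones?

The step drawn here, read from left to right, is a 1,3-dipolar cycloaddition of a nitrile oxide to an alkene.

Yes: C4-C8 and O9-C5 are the two new bonds, and no bond breaks outright as drawn. On the left stands the nitrile oxide `[O-:9][N+:3]#[C:4]C(F)(F)F`. Its C4 carries a trifluoromethyl group and is triply bonded to N3, which bears a formal positive charge, while O9 on N3 bears a formal negative charge. Beside it stands the alkene `C/[CH:5]=[CH:8]\Cl`, a chloropropene with C8-C5 as its double bond. C5 carries a methyl group and a hydrogen, C8 a chlorine and a hydrogen, and the methyl group and the chlorine are drawn cis. On the right stands one neutral molecule, the isoxazoline `C[C@@H:5]1[O:9][N:3]=[C:4](C(F)(F)F)[C@@H:8]1Cl`, a five-membered ring of O9, N3, C4, C8 and C5 in that order. C4-N3, triple on the left, is a double bond there, and C8-C5 drops to a single bond. The formal charges on N3 and O9 are gone. C8, with its chlorine, is the ring neighbour of C4, and C5, with its methyl group, is bonded to O9. Both C5 and C8 are stereocentres in the product, each drawn with a defined configuration.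

One set of geometries, optimised at B3LYP-D3(BJ)/def2-SVP, serves both levels; all energies are electronic energies in the gas phase; reaction energies are differences between the separate, relaxed molecules of the two sides. This step's reaction energy reads -41.6 kcal/mol at B3LYP/def2-SVP and -48.0 kcal/mol at B3LYP-D3(BJ)/def2-SVP: the reaction energy shifts by -6.4 kcal/mol. Among the 1,539 steps counted for this class, the same change of level shifts the reaction energy by -7.3 kcal/mol in the median, by -8.8 kcal/mol to -5.9 kcal/mol in eight of ten; this step is among those counted and lies inside that span. For a further step in this class, its reaction energy at B3LYP/def2-SVP less 7.3 kcal/mol stands for the one at B3LYP-D3(BJ)/def2-SVP, give or take 1.5 kcal/mol, that span's farthest reach from its median; what the margin covers is the shift's spread among the counted steps, not the error of either level. Applied to this step, the rule turns -41.6 kcal/mol into -48.9 kcal/mol (less 7.3 kcal/mol), against -48.0 kcal/mol at B3LYP-D3(BJ)/def2-SVP, 0.9 kcal/mol away, inside the margin.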